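The question: for the step `C[C:1]1=[CH:4]CC[CH:3]=[CH:8]1.COC(=O)[C:6]#[C:2]C>>COC(=O)[C:6]1=[C:2](C)[C@@H:3]2CC[C@H:4]1[C:1](C)=[CH:8]2`, how high is the barrier, how long are the two forming bonds at the transition state, and what does that transition state look like?

The forecaster saw the structures, the bonds that change, the level and the medium, but no number of the calculation. Partner A is `C[C:1]1=[CH:4]CC[CH:3]=[CH:8]1`, which bears C1, C3, C4 and C8, and partner B is `C[C:2]#[C:6]C(=O)OC`, which bears C2 and C6. The ring of partner A has C4-C1 and C8-C3 drawn double, joined to each other through the single bond C1-C8, and C1 carries a methyl group. On the far side of the ring, two methylene groups link C3 and C4. Partner B has a triple bond between C6 and C2, with the ester group on C6 and a methyl group on C2. In the product C4-C6 and C3-C2 are new bonds, C1-C8 rises to a double bond, C4-C1 and C8-C3 drop to single bonds, and C6-C2 drops to a double bond. The product is a bicycle with C3 and C4 as bridgeheads, and three bridges span them: the two methylene groups, C8 and C1, and C2 and C6.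

As drawn, from left to right, this step is a Diels-Alder reaction with an alkyne as the dienophile.

Turning an acyl group about its bond to the alkyne carbon can give more than one saddle point, and only one of them is given here, so its barrier is not shown to be the lowest; in a check of twelve reactions of ester and ketone alkynes (b3lyp-d3bj with def2-svp, three starts each, one group turned) two or three were found, the next about as high as the lowest on ten.

The forecaster reasoned that the ester group on C6 would make partner B the electron-poor partner. It expected the ester to pull acceptor orbital density toward C2, the carbon beta to the carbonyl. The forecaster expected the ring end approaching C2 to bond somewhat ahead of the other, which would give a shorter C3-C2 distance and a longer C4-C6 distance. The forecaster thought the methyl groups on C2 and C1 would temper this, so the two distances should differ only moderately. The forecaster judged an alkyne to be a reluctant partner next to an alkene carrying the same ester. It thought the methyl group on C2 would blunt the alkyne further. It reasoned that the ring would help by locking the diene in its reactive shape. The forecaster assumed that bringing two molecules together would add to the free energy. The forecaster concluded that a strongly exergonic step with long forming bonds should have a reactant-like, early transition state.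

Now to the calculation. The path runs in one stage. The optimised saddle point shows C3-C2 measuring 2.18 Å at the transition state. The forecast of 2.15 Å for C3-C2 came out 0.03 Å too short, which counts as a hit. For the bond at the other end of the ring, the same structure has C4-C6 measuring 2.39 Å; on that distance, the forecast of 2.30 Å for C4-C6 came out 0.09 Å too short, which counts as a hit. The two new bonds end the path with C4-C6 measuring 1.52 Å at the product end of the path and C3-C2 measuring 1.52 Å.

The energies come next, and here the level is ωB97M-V/def2-TZVP//B3LYP-D3(BJ)/def2-SVP in the gas phase, energies are told in free energy (low modes after Grimme, 1 atm) and a barrier is measured from the separated molecules, save where something else is named. For the two partners at the saddle point, the 19.5 kcal/mol of electronic energy to distort partner A, the 13.0 kcal/mol of electronic energy to distort partner B and the electronic interaction energy of -18.2 kcal/mol between them add up to the barrier of 14.3 kcal/mol in electronic energy above the separated molecules at B3LYP-D3(BJ)/def2-SVP in the gas phase. The step as a whole has a barrier that comes to 36.4 kcal/mol above the separated molecules, in free energy (low modes after Grimme, 1 atm) at ωB97M-V/def2-TZVP//B3LYP-D3(BJ)/def2-SVP in the gas phase. The blind forecast of 30.0 kcal/mol for the barrier in free energy (low modes after Grimme, 1 atm) above the separated molecules at ωB97M-V/def2-TZVP//B3LYP-D3(BJ)/def2-SVP in the gas phase came out 6.4 kcal/mol too low. Across the entire step the calculation arrives at a reaction energy of -36.4 kcal/mol between the separate, relaxed molecules of the two sides, in free energy (low modes after Grimme, 1 atm) at ωB97M-V/def2-TZVP//B3LYP-D3(BJ)/def2-SVP in the gas phase.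

The orbitals of the separate partners come next: the gap from the HOMO of partner B to the LUMO of partner A at B3LYP-D3(BJ)/def2-SVP, 6.8 eV, is larger than the gap from the HOMO of partner A to the LUMO of partner B at B3LYP-D3(BJ)/def2-SVP, 4.7 eV. What remains is the electronic state of the saddle point, where by bond order is meant the Wiberg bond order in the IAO basis, by charge the IAO charge, at B3LYP-D3(BJ)/def2-SVP. Across the two partners, partner A has given up 0.15 e of charge at the transition state, and partner B has taken up 0.15 e of charge at the transition state. The new bonds appear there with a C3-C2 bond order of 0.34 at the transition state and a C4-C6 bond order of 0.23. Within the ring of partner A the calculation has a C1-C8 bond order of 1.31, a C4-C1 bond order of 1.52 and a C8-C3 bond order of 1.49. The alkyne carbons stand at a C6-C2 bond order of 2.38. On average the two forming bonds stand at 29% of their change in bond order, with a synchronicity of 0.81 at the transition state. As for the look of the transition state, the blind forecast that the transition state would be early holds: this is an early transition state.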